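In `C/[N+:1]([CH2-:9])=[CH:8]\C#N.C[CH:7]=[CH2:5]>>C[N:1]1[CH2:9][CH2:5][C@H:7](C)[C@H:8]1C#N` two bonds have to be made, C8-C7 and C9-C5, and C7-C5 drops to a single bond, as does N1-C8. Nothing is drawn as cut in two: both partners stay whole, and every one of their atoms ends up in the one product. The step drawn here, read from left to right, is a 1,3-dipolar cycloaddition of an azomethine ylide to an alkene.

Take the ylide, written with its labels as `C/[N+:1]([CH2-:9])=[CH:8]\C#N`. Its three reacting atoms run C9, N1, C8. N1 stands in the centre, drawn with a formal plus charge, and it carries a methyl group. C9 is a methylene end, drawn with the formal minus charge, and it bears two hydrogens beside its link to N1. C8 is drawn doubly bonded to N1, and it carries one hydrogen and the cyano group.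

The other partner is propene, `C[CH:7]=[CH2:5]`. Its reacting atoms are the two carbons of the double bond. C5 is the terminal methylene, with two hydrogens. C7 carries one hydrogen and the methyl group.

Now set the two partners side by side. The cyano group sits on C8 and the alkene's methyl group on C7, and these are the two carbons joined by the new bond C8-C7. C9 and C5 bear hydrogens alone, and these are the two carbons joined by the new bond C9-C5. Each new bond therefore joins a like pair of carbons: one pair with a group on each atom, the other pair with none.

The product, `C[C@H:7]1[CH2:5][CH2:9][N:1](C)[C@@H:8]1C#N`, is a pyrrolidine, a five-membered ring of N1, C9, C5, C7 and C8. The nitrogen keeps its methyl group, and the formal charges of the ylide are gone. C7 and C8 are neighbours in the ring and are drawn as stereocentres, C7 with the methyl group and C8 with the cyano group, and C8 is also bonded to N1. C9 and C5 are plain ring methylenes.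

A path was followed from the saddle point down to both ends, and this saddle point has the exo shape. What share of their change have C8-C7 and C9-C5 made at that point?

Energies are electronic, at B3LYP-D3(BJ)/def2-SVP in the gas phase, counted from the complex of the two partners; how far a bond has come means the share made of its change in Wiberg bond order between the path's two ends. 5.3 kcal/mol up to the saddle point, -47.3 kcal/mol from end to end of the path. The saddle point has C8-C7 at 2.49 Å (bond order 0.23) and C9-C5 at 2.34 Å (bond order 0.30). On the mean the two forming bonds have come 27% of their way at the saddle point; the 258 steps of its class computed alike show a median of 27%, eight of ten between 20% and 30%: this step lies inside that span. Cut in two at their median reaction energy, -43.0 kcal/mol, these steps part so: the more downhill half has its saddle points at a median of 26%, the other half at 27%: in this class the two halves do not part clearly; this step is of the more downhill half. From class to class: of the 87 classes computed alike, the third whose median reaction energies are the most downhill (-107.9 kcal/mol to -31.5 kcal/mol) has its classes' saddle points at a median of 27%, the middle third 39%, the third at the uphill end (-9.5 kcal/mol to +39.7 kcal/mol) 51%; this step's class, at -43.0 kcal/mol, is of the first third; for related steps textbooks know this direction, the more downhill the earlier the saddle point, as the Hammond postulate. For steps of this kind the more reliable ωB97M-V/def2-TZVP puts the reaction energy about 9 kcal/mol lower than B3LYP-D3(BJ)/def2-SVP does, which would make it about -56 kcal/mol for this step. At ωB97M-V/def2-TZVP the median reaction energy for this step's class would be about -52 kcal/mol in place of -43.0 kcal/mol.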